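Which groups sit on the reacting atoms of `C[C:2]#[C:3]C.CC(C)C[S:8][OH:4]>>CC(C)C[S@:8](/[C:3](C)=[CH:2]/C)=[O:4]`? C2 and C3, the two carbons of the triple bond in the alkyne, each carry one methyl group, and the molecule has the same group at either end. S8 in the sulfenic acid carries an isobutyl group through its methylene carbon, and also O4, which holds H4.

The step drawn here, read from left to right, is a syn addition of a sulfenic acid to an alkyne over five centres, giving the vinyl sulfoxide.

What stands on each side? The left side holds two separate molecules, the alkyne and the sulfenic acid; the right side holds one, the vinyl sulfoxide.

Which bonds are new on the product side, and which are gone? C2-H4 forms, and C3-S8 forms. O4-H4 breaks: H4 passes from O4 to C2.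

What do the atoms at those bonds carry on the right? C2-C3, a triple bond on the left, stands as a double bond on the right. C2 carries the former H4 and its methyl group, C3 its methyl group and S8. The sulfur-oxygen bond is drawn single on the left and double on the right, and O4 has no hydrogen there.

How is the product drawn in space? S8 and H4 lie on one side of the C2-C3 double bond, the methyl groups of C2 and C3 on the other. S8 bears the isobutyl group, O4 and C3, and is drawn as a stereocentre with a defined configuration.

The geometries come from B3LYP-D3(BJ)/def2-SVP and stay the same at both levels; reaction energies are differences between the separate, relaxed molecules of the two sides; electronic energies in the gas phase are used throughout.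

This step's reaction energy is -15.2 kcal/mol at B3LYP/def2-SVP and -22.8 kcal/mol at B3LYP-D3(BJ)/def2-SVP, a shift of -7.6 kcal/mol.

Among the 339 steps counted for this class, the shift has its median at -6.9 kcal/mol; -9.5 kcal/mol to -5.3 kcal/mol holds eight of ten; this step is among those counted and lies inside that span.

On a further step of the class, take 6.9 kcal/mol off the value at B3LYP/def2-SVP, and the result estimates that step's reaction energy at B3LYP-D3(BJ)/def2-SVP; 2.6 kcal/mol is the margin, that span's farthest reach from its median; such a margin covers the move from one level to the other and says nothing of the error left at the second.

On this step: -15.2 kcal/mol less 6.9 kcal/mol gives -22.1 kcal/mol; at B3LYP-D3(BJ)/def2-SVP the calculation gives -22.8 kcal/mol, a gap of 0.7 kcal/mol, inside the margin; the rule aside, 7.6 kcal/mol separates the value at B3LYP/def2-SVP from the value at B3LYP-D3(BJ)/def2-SVP.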